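Student: How high is the barrier for splitting `O[c+]1[n-]cn[nH]1` into `C#[N+][NH-]` and `N#CO`, and what does the transition state look like?

Tutor: Let me begin with a forecaster who saw only the drawn structures. The forecaster thought of a five-membered ring opening into two linear fragments by the reverse of a dipolar cycloaddition. Here is the step with its labels: `O[c+:1]1[n-:6][cH:5][n:9][nH:2]1>>[N+:9](#[CH:5])[NH-:2].O[C:1]#[N:6]`. In the ring, C1 bears the hydroxyl group and is joined to N2 and to N6. C5 sits between N6 and N9, and N9 is joined to N2. Two ring bonds are cut: C1-N2 breaks and N6-C5 breaks. C1 and N6 leave in one fragment, while C5, N9 and N2 leave in the other.

The forecaster reasoned that giving up a conjugated ring for two high-energy fragments should cost a great deal of energy. It reasoned that such a costly fragmentation should have a late transition state, with both ring bonds expected to be stretched a long way. The forecaster thought that the hydroxyl group on C1 could donate into that carbon as its bond to N2 loosens. It therefore expected C1-N2 to be the longer of the two breaking bonds at the saddle point and N6-C5 to be the shorter one. For the barrier, the forecaster judged by what ring-opening reactions of this type would usually need, and it guessed a value toward the top of that range.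

Now to the calculation, geometry to begin with. The ring starts with C1-N2 at 1.35 Å at the reactant end of the path and N6-C5 at 1.37 Å. At the saddle point, C1-N2 at the transition state, 2.15 Å, is shorter than N6-C5, 2.35 Å. So the guess that C1-N2 would be the longer of the two at the saddle point does not hold. The calculation finds a single imaginary frequency of 391i cm-1 there, and the path has a single stage.

How far have the bonds changed at that point? A word on the measures: the bond orders are of Wiberg's kind, in the IAO basis and the charges are IAO charges, at B3LYP-D3(BJ)/def2-SVP. By these measures the calculation gives C1-N2 with a bond order of 0.24 at the transition state and N6-C5 with a bond order of 0.19. For the pair, the two breaking bonds have made 83% of their change in bond order on average. The bonds kept inside the fragments can be read the same way: the calculation gives C1-N6 with a bond order of 2.54 and C5-N9 with a bond order of 2.19. On N2, the calculation gives a charge of -0.16 e on N2 at the reactant end of the path and a charge of -0.38 e on N2 at the transition state.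

That leaves the energies, and their convention comes in front of them: the level is ωB97M-V/def2-TZVP//B3LYP-D3(BJ)/def2-SVP in the gas phase and the energies are given in electronic energy, unless something else is named; a barrier is counted from the minimum at the reactant end of the path. For the climb out of the ring the calculation gives a barrier of 104.6 kcal/mol in electronic energy above the minimum at the reactant end of the path at ωB97M-V/def2-TZVP//B3LYP-D3(BJ)/def2-SVP in the gas phase. For the whole step it gives a reaction energy of 81.4 kcal/mol in electronic energy between the minima at the two ends of the path at ωB97M-V/def2-TZVP//B3LYP-D3(BJ)/def2-SVP in the gas phase.

We can now go through the guesses one by one. On the place of the saddle point along the path, the blind forecast that the transition state would be late holds: the saddle point is late. On the bond next to the hydroxyl-bearing carbon, the blind forecast of 2.25 Å for C1-N2 at the transition state came out 0.10 Å too long, which counts as a hit. On the other ring bond, the forecast of 2.00 Å for N6-C5 came out 0.35 Å too short. On your question of the height, the blind forecast of 66.0 kcal/mol for the barrier in electronic energy above the minimum at the reactant end of the path at ωB97M-V/def2-TZVP//B3LYP-D3(BJ)/def2-SVP in the gas phase came out 38.6 kcal/mol too low.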